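Start with the groups at the reacting atoms, as drawn in `Fc1ccccc1[C:1](=[CH2:4])[N-:6][N+:7]#[C:9]c1ccccc1>>Fc1ccccc1[C:1]1=[N:6][N:7]=[C:9](c2ccccc2)[CH2:4]1`: C1 carries a fluorophenyl ring, its fluorine ortho to the point of attachment, and C9 carries a plain phenyl ring. As drawn, from left to right, this step is a 1,5-electrocyclisation of an N-vinyl nitrile imine. What is the reactant, atom by atom? You have a methylene end, C4, joined by a double bond to C1. C1 also holds N6, which bears the formal negative charge. N6 is bonded to N7, which bears the formal positive charge, and N7 is joined by a triple bond to C9. The chain C4, C1, N6, N7, C9 is open, with C4 and C9 at its two ends, and the molecule is neutral overall. Which bonds have to change? Take the two ends of the chain. C4 and C9 share no bond in the reactant, and in the product they do: C9-C4 is the one new bond, and it closes the ring. No bond breaks. Three bonds change order. C1-C4 drops to a single bond. N6-C1 rises to a double bond. C9-N7 is a triple bond as drawn in the reactant and a double bond as drawn in the product. What do you find in the product, then? You find a neutral five-membered ring with two adjacent nitrogen atoms. C4 is now a ring methylene group between C1 and C9, with its two hydrogens; C1 keeps the fluorophenyl ring and C9 the phenyl ring. Barriers from the reactant at its lowest located minimum, in electronic energy, in the gas phase, on geometries optimised at B3LYP-D3(BJ)/def2-SVP. At B3LYP-D3(BJ)/def2-SVP this step's barrier is 15.9 kcal/mol, at B3LYP-D3(BJ)/def2-TZVP 14.7 kcal/mol: a move by -1.2 kcal/mol. Among the 100 steps of its class computed alike the median move is -1.2 kcal/mol; between -1.5 kcal/mol and -0.8 kcal/mol lie eight of ten: this step lies inside that span. The barrier at B3LYP-D3(BJ)/def2-SVP with the class's median added came within 0.4 kcal/mol of the barrier at B3LYP-D3(BJ)/def2-TZVP in eight of ten or more of these steps: allow for as much on a next step of the class. For this step too the sum came within the allowance: 14.7 kcal/mol, 0.0 kcal/mol from its barrier at B3LYP-D3(BJ)/def2-TZVP; without the median added the miss is 1.2 kcal/mol; this step is one of the 100 steps counted.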